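Which carbon of the triple bond ends up on oxygen when these two molecules join into a ring, the one with the methoxy group or the one with the methyl group?

That is a good question, and the place to begin is with the drawings. One molecule is `CC[C:8]#[N+:2][O-:3]`. An ethyl group stands on C8, C8 is triply bonded to the positively charged N2, and N2 carries the negatively charged O3. The other molecule is `CO[C:5]#[C:4]C`. Here C4 and C5 share the triple bond, C4 carries a methyl group and C5 carries a methoxy group.

Now look at the ends. The chain of C8, N2 and O3 has two ends, and the triple bond has two ends as well. They can pair up in two ways, and each way gives a ring of five atoms.

One way is the methoxy-bearing carbon at oxygen path: `CC[C:8]#[N+:2][O-:3].CO[C:5]#[C:4]C>>CC[c:8]1[n:2][o:3][c:5](OC)[c:4]1C`. Two bonds form in it, C8-C4 and O3-C5. The product `CCc1noc(OC)c1C` has its methoxy group on the ring carbon bonded to oxygen, with the methyl group on the neighbouring ring carbon. The other way is the methoxy-bearing carbon at carbon path: `CC[C:8]#[N+:2][O-:3].CO[C:5]#[C:4]C>>CC[c:8]1[n:2][o:3][c:4](C)[c:5]1OC`. The pairing is crossed here: C8-C5 and O3-C4 form. The product `CCc1noc(C)c1OC` has the methyl group on the ring carbon bonded to oxygen, with the methoxy group on the neighbouring ring carbon.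

That leaves three open questions. How far have the new bonds come at each transition state? What barrier does each path have? And where do the two transition states differ?

Let us take them in turn, with a word on terms: the charges are IAO charges and the bond orders are of Wiberg's kind, in the IAO basis, at B3LYP-D3(BJ)/def2-SVP. On the methoxy-bearing carbon at oxygen path, the reacting atoms form a ring of five atoms at the transition state. How far have its two new bonds come? C8-C4 stands at 21% of its change in bond order at the transition state of the methoxy-bearing carbon at oxygen path, and O3-C5 stands at 13% of its change in bond order. The methoxy-bearing carbon at carbon path also has a ring of five reacting atoms at its transition state. C8-C5 stands at 22% of its change in bond order at the transition state of the methoxy-bearing carbon at carbon path, and O3-C4 stands at 16% of its change in bond order. And where do these saddle points stand on their paths? The transition state is early in both paths.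

Now the energies. The setting, unless another is named: electronic energy, ωB97M-V/def2-TZVP//B3LYP-D3(BJ)/def2-SVP, the gas phase, with a barrier measured from the separated molecules. Both paths start from the same two molecules. In the calculation, the barrier in electronic energy above the separated molecules at ωB97M-V/def2-TZVP//B3LYP-D3(BJ)/def2-SVP in the gas phase on the methoxy-bearing carbon at oxygen path, 15.8 kcal/mol, and that on the methoxy-bearing carbon at carbon path, 15.1 kcal/mol, are about the same. Put as a gap, the barrier in electronic energy above the separated molecules at ωB97M-V/def2-TZVP//B3LYP-D3(BJ)/def2-SVP in the gas phase of the methoxy-bearing carbon at carbon path and that of the methoxy-bearing carbon at oxygen path lie 0.7 kcal/mol apart, which counts as about the same. For your question about the two carbons, this is the answer: the methoxy-bearing carbon at carbon path and the methoxy-bearing carbon at oxygen path lie too close to name a winner.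

Where do the two transition states differ, then? Start with C8, the carbon that takes a new bond on both paths: the charge on C8 at the transition state of the methoxy-bearing carbon at oxygen path, 0.04 e, and that at the transition state of the methoxy-bearing carbon at carbon path, 0.04 e, are about the same. Next comes O3, which bonds to a different carbon on each path: the charge on O3 at the transition state of the methoxy-bearing carbon at carbon path, -0.33 e, is more positive than that at the transition state of the methoxy-bearing carbon at oxygen path, -0.38 e. The two carbons of the triple bond come next, with C4 with a charge of -0.16 e at the transition state of the methoxy-bearing carbon at oxygen path and C5 with a charge of 0.16 e in the calculation. Their counterparts are C4 with a charge of -0.09 e at the transition state of the methoxy-bearing carbon at carbon path and C5 with a charge of 0.07 e.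

Turning to the two computed ring products, the reaction energy in electronic energy between the separate, relaxed molecules of the two sides at ωB97M-V/def2-TZVP//B3LYP-D3(BJ)/def2-SVP in the gas phase on the methoxy-bearing carbon at carbon path, -87.8 kcal/mol, is higher than that on the methoxy-bearing carbon at oxygen path, -92.9 kcal/mol. The geometry calculation has its own pair of barriers to set beside the first pair: the barrier in electronic energy above the separated molecules at B3LYP-D3(BJ)/def2-SVP in the gas phase on the methoxy-bearing carbon at oxygen path, 10.8 kcal/mol, and that on the methoxy-bearing carbon at carbon path, 10.5 kcal/mol, are about the same.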